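`CC(C)/[CH:8]=[S+:9]/[O-:2].Brc1ccc([CH:5]=[CH2:7])cc1>>CC(C)[C@@H:8]1[S:9][O:2][CH2:7][C@H:5]1c1ccc(Br)cc1`

`CC(C)/[CH:8]=[S+:9]/[O-:2].CN(C)C(=O)[CH:5]=[CH2:7]>>CC(C)[C@@H:8]1[S:9][O:2][CH2:7][C@H:5]1C(=O)N(C)C`

Each of the two reactions drawn here, read from left to right, is a 1,3-dipolar cycloaddition of a sulfine (a thiocarbonyl oxide) to an alkene.

The sulfine is the same in both reactions: an isopropyl group on C8, a double bond from C8 to S9, and O2 on S9, with a formal plus charge on S9 and a formal minus charge on O2. Its partner in both is a terminal alkene with a double bond between C5 and C7, and C7 is a plain methylene end. The bond work is the same too. C8-C5 forms and O2-C7 forms, so the sulfine's three atoms C8, S9 and O2 are tied across the two alkene carbons. C8-S9 drops to a single bond, and C5-C7 drops to a single bond.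

The one thing changed is the group on C5. In the 4-bromophenyl member, C5 carries a benzene ring with a bromine para to C5, so the alkene is a styrene. In the dimethylcarbamoyl member, C5 carries a carbonyl carbon that holds an oxygen and a nitrogen with two methyl groups, so the alkene is an acrylamide. In each member the group sits directly on a reacting atom, the alkene carbon that bonds to C8.

Each product is a saturated ring of five atoms, running C8, S9, O2, C7, C5, with no formal charges left. The isopropyl group is on C8, C7 is a methylene between O2 and C5, and the varied group is on C5.

Electronic energy and the gas phase apply to every barrier here; both levels use one set of geometries, optimised at B3LYP-D3(BJ)/def2-SVP; at 1.0 kcal/mol or less a gap counts as too close to call; for either member a barrier is the height above the separated molecules. The members are compared by their exo transition states, and the endo ones are left out. For the 4-bromophenyl member the barrier at B3LYP/def2-SVP is 18.3 kcal/mol, for the dimethylcarbamoyl member it is 17.4 kcal/mol: 0.9 kcal/mol apart, and so too close to call. At B3LYP-D3(BJ)/def2-SVP, the 4-bromophenyl member has a barrier of 7.5 kcal/mol and the dimethylcarbamoyl member one of 5.6 kcal/mol: the dimethylcarbamoyl member has the lower barrier, by 1.9 kcal/mol. From B3LYP/def2-SVP to B3LYP-D3(BJ)/def2-SVP the 4-bromophenyl member's barrier moves by -10.8 kcal/mol and the dimethylcarbamoyl member's by -11.8 kcal/mol: the gap (the dimethylcarbamoyl member's barrier less the 4-bromophenyl member's) goes from -0.9 kcal/mol to -1.9 kcal/mol and so moves by 1.0 kcal/mol. For the 435 pairs counted in this class, which 354 reactions make up, barriers move by 10.2 kcal/mol in the median, gaps by 0.6 kcal/mol, each taken without its sign; in eight of ten pairs the gap moves by 1.1 kcal/mol at most; of the 280 pairs whose gap is called at B3LYP/def2-SVP, the order at B3LYP-D3(BJ)/def2-SVP is the same in 250, the reverse in none and too close to call in 30; this pair is one of those counted. As for a further pair of this class, take the gap at B3LYP/def2-SVP as the estimate of the gap at B3LYP-D3(BJ)/def2-SVP, usually to within 1.1 kcal/mol; a barrier by itself moves by 10.2 kcal/mol in the median, at least twice as far as a gap (0.6 kcal/mol); these numbers leave aside how near either level comes to the truth. This pair's own move of the gap, 1.0 kcal/mol, lies within the 1.1 kcal/mol that covers eight cases of ten; at B3LYP/def2-SVP the two are too close to call; at B3LYP-D3(BJ)/def2-SVP the dimethylcarbamoyl member has the lower barrier.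

How often such an estimate holds was counted on some computed cases of the class; for further cases it may hold less often.

A basis as small as def2-SVP describes oxidised sulfur poorly. On the same geometries the more reliable ωB97M-V/def2-TZVP gives barriers of 18.8 kcal/mol for the 4-bromophenyl member and 17.8 kcal/mol for the dimethylcarbamoyl member.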